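`CO[C@H:9]1[C:6](=O)[CH:7]=[C:1]1c1cccc(F)c1`

What happens to the four-membered ring of this substituted ketone along its reaction path, how high is the barrier, and where does the transition state lie?

C9 carries a methoxy group and one hydrogen, and it is a stereocentre. C1, its neighbour in the ring, carries a fluorophenyl group, with the fluorine meta to the point of attachment. C6 is the carbonyl carbon, bonded to C9 on one side and to C7 on the other. C7 carries one hydrogen and is joined to C1 by a double bond. The ring of the reactant holds four carbon atoms.

The reaction as drawn is `CO[C@H:9]1[C:6](=O)[CH:7]=[C:1]1c1cccc(F)c1>>CO/[CH:9]=[C:1](/c1cccc(F)c1)[CH:7]=[C:6]=O`.

The step drawn here, read from left to right, is an electrocyclic ring opening of a cyclobutenone to a vinylketene.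

Comparing the two sides gives the bonds that change. C6-C9 breaks. C7-C1 drops to a single bond. C1-C9 rises to a double bond. C6-C7 rises to a double bond, so C6 ends up doubly bonded both to C7 and to its oxygen. The four ring carbons then form an open chain, in the order C9, C1, C7, C6. C9 keeps its methoxy group and its hydrogen, C1 keeps its fluorophenyl group, C7 keeps its hydrogen, and no atom moves from one carbon to another. C9 is no longer a stereocentre in the drawn product.

From the structures alone, the forecaster reasoned that the oxygen of the methoxy group would help C9 as the ring bond stretched. That help should lower the barrier. The forecaster expected the fluorophenyl group to extend conjugation in the transition state, which would lower the barrier a little further. It expected the remote fluorine to matter little. The forecaster assumed that the opened form would lie near level with the ring, so the transition state should be central, roughly midway along the path. The forecaster pictured a single concerted event, so the path should run in one stage.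

What remains to settle is the height of the path and the place of its summit. Barriers are counted from the minimum at the reactant end of the path; unless something else is named they are given in electronic energy, in the gas phase, at B3LYP-D3(BJ)/def2-SVP. Bond orders are Wiberg bond orders in the IAO basis.

The bond to look at is C6-C9. On the way up, the things to look at are its length and bond order and the energy that goes with them. 27% into the stretch of the path in which the bonds change, the electronic energy at B3LYP-D3(BJ)/def2-SVP in the gas phase stands at 26.1 kcal/mol above the minimum at the reactant end of the path; C6-C9 is 1.89 Å long (bond order 0.67).

Where, then, is the summit of the climb? The transition state lies at 50% of the stretch of the path in which the bonds change. The blind forecast that the transition state would be central holds: judged by how far the bond changes have come, the transition state is central.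

How high is it? The calculation gives a 33.1 kcal/mol barrier in electronic energy above the minimum at the reactant end of the path at B3LYP-D3(BJ)/def2-SVP in the gas phase. Beside it stands a 37.2 kcal/mol barrier in electronic energy above the minimum at the reactant end of the path at ωB97M-V/def2-TZVP//B3LYP-D3(BJ)/def2-SVP in the gas phase. On the height, the blind forecast of 26.0 kcal/mol for the barrier in electronic energy above the minimum at the reactant end of the path at B3LYP-D3(BJ)/def2-SVP in the gas phase lies 7.1 kcal/mol under the calculated value.

As for the course of the bond changes, the blind forecast that the path would run in one stage holds: along the path the bonds change in one stage.

Beyond the summit, the thing to look at is again the length of C6-C9, now at the close of the stretch in which the bonds change. 100% into the stretch of the path in which the bonds change, the electronic energy at B3LYP-D3(BJ)/def2-SVP in the gas phase stands at 17.0 kcal/mol above the minimum at the reactant end of the path; C6-C9 is 2.57 Å long (bond order 0.08).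

The point at 100% of that stretch is not the path's end: its energy stands 15.5 kcal/mol above the minimum at the product end of the path. The step has a 1.5 kcal/mol reaction energy in electronic energy between the minima at the two ends of the path at B3LYP-D3(BJ)/def2-SVP in the gas phase.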